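`c1c[c:2]([N:9]=[N+:1]=[N-:3])[n:6]cc1C1CCCC1`

One bond has to be made and none has to be broken as drawn: N6-N3 forms, joining the ring nitrogen N6 to the terminal nitrogen N3 of the azido group, and in the same step C2-N9 gains double-bond character. The remaining bond that takes part is N1-N3, the outer link of the azido chain.

The reactant is `[N-:3]=[N+:1]=[N:9][c:2]1ccc(C2CCCC2)c[n:6]1`, a pyridine with two substituents. C2, the ring carbon directly bonded to N6, carries the azido group through N9. The chain runs from C2 to N9, then to N1, then to N3. As drawn, N1 bears a formal positive charge and N3 a formal negative charge. The other substituent is a cyclopentyl group, attached to the ring carbon opposite C2. That carbon is separated from N6 by a single ring carbon carrying hydrogen, so the cyclopentyl group stands on neither of the reacting atoms and next to neither of them.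

The product is `c1c[c:2]2[n:9][n:1][n:3][n:6]2cc1C1CCCC1`, an isomer of the reactant, since no atom enters or leaves. The azido chain curls back onto the ring nitrogen, so C2, N9, N1, N3 and N6 now make up a new ring. That new ring has five members, four of them nitrogen and one carbon. It shares C2 and N6 with the original ring, which survives with its six members, and the product is drawn with no formal charges. The cyclopentyl group ends up on the same carbon of the six-membered ring, untouched by the step.

53 reactions that we have computed ourselves make up a card of this reaction's class: each, as drawn, an azide-tetrazole ring closure, each with a path that joins its two ends; all of them start from a 2-azidopyridine with a group at position 5. Energies are electronic energies at ωB97M-V/def2-TZVP//B3LYP-D3(BJ)/def2-SVP in the gas phase; a barrier counts from the minimum at the reactant end of the path. The card's median barrier is 20.2 kcal/mol, and eight of ten of its barriers lie between 19.9 kcal/mol and 20.5 kcal/mol. Tried on its own members, each left out in turn, the median of the others misses the calculated barrier by 0.2 kcal/mol on the mean; 100% of these estimates lie within two kcal/mol. Made without this reaction, the estimate is 20.2 kcal/mol. Computed for this reaction itself, the barrier is 19.8 kcal/mol. This barrier lies at the lower edge of the span in which eight of ten of the card's barriers lie. The estimate is 0.4 kcal/mol too high; this miss is about as large as the card's mean error, 0.2 kcal/mol. At the saddle point, N6-N3 measures 1.97 Å to 1.98 Å in eight of ten of the card's reactions, 1.98 Å by the card's estimate and 1.99 Å in the calculation. The saddle point is early, judged by how far the bond changes have come.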